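`O=[C:5]=[CH:3]C(F)(F)F.CC(C)[C:2](C)=[C:8]=O>>CC(C)[C@:2]1(C)[C:5](=O)[C@@H:3](C(F)(F)F)[C:8]1=O`

`CO[CH:3]=[C:5]=O.CC(C)[C:2](C)=[C:8]=O>>CO[C@H:3]1[C:5](=O)[C@:2](C)(C(C)C)[C:8]1=O`

Taken from left to right as drawn, each of the two reactions is a [2+2] cycloaddition of two ketenes to a cyclobutane-1,3-dione.

The trifluoromethyl member and the methoxy member share one partner on the left-hand side: a ketene in which C2 carries a methyl and an isopropyl group and is double-bonded to C8, the carbon that also holds a carbonyl oxygen. The other ketene on the left-hand side has the same core in each member: C3 carries one hydrogen and is double-bonded to C5, which holds a carbonyl oxygen of its own. On the right-hand side of each member stands a single molecule, a four-membered ring running C2, C5, C3, C8, with carbonyl groups on C5 and C8. C3-C8 and C5-C2 are new bonds, present on the right-hand side alone. C3-C5 drops to a single bond, and C2-C8 drops to a single bond, so the two carbon-carbon double bonds of the ketenes are gone. The one group changed stands on C3: the trifluoromethyl member has a trifluoromethyl group there, bonded through its carbon, and the methoxy member a methoxy group, bonded through its oxygen. On each side of the reaction that group sits directly on C3, an atom whose bonds change.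

Only the kind of energy changes; level and medium stay B3LYP-D3(BJ)/def2-SVP and the gas phase; reaction energies are ranked with their signs, the more negative being the lower, and not ranked at 1.0 kcal/mol or less apart; reactants and products keep the structures optimised at B3LYP-D3(BJ)/def2-SVP, where their harmonic frequencies are computed as well; right-hand side less left-hand side, taken between the separate, relaxed molecules of the two sides: that is either member's reaction energy; the conditions behind a free energy are an ideal gas at 1 atm for each molecule, and 298.15 K; two molecules end as one in both reactions: translation and rotation are given up for vibration, a loss of entropy that the free energy counts and the electronic energy does not.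

In electronic energy the trifluoromethyl member shows a reaction energy of -30.7 kcal/mol, the methoxy member one of -36.5 kcal/mol; the difference comes to 5.8 kcal/mol, and the lower value belongs to the methoxy member.

The reaction energies in free energy are -13.2 kcal/mol (the trifluoromethyl member) and -19.3 kcal/mol (the methoxy member); the methoxy member's reaction energy is the lower of the two, by 6.1 kcal/mol.

On paper, the methoxy member's reaction forwards and the trifluoromethyl member's backwards add up to an exchange, whose energy is the methoxy member's reaction energy less the trifluoromethyl member's.

As the kind of energy changes, the trifluoromethyl member's reaction energy shifts by +17.5 kcal/mol, the methoxy member's by +17.2 kcal/mol: the difference goes from -5.8 kcal/mol to -6.1 kcal/mol, a change of 0.3 kcal/mol.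

From 32 reactions of this class 31 pairs were formed and counted: a reaction energy shifts by 16.9 kcal/mol in the median, a difference by 0.5 kcal/mol (sizes only); eight in ten differences change by 0.8 kcal/mol at most; a lower member is named in electronic energy in 25 pairs; in free energy that member stays lower in 24, gives way in none, and the call is too close in 1; the pairs counted for the class include this pair.

In the case of one more pair from this class, take the difference as it stands in electronic energy and use that value in free energy: eight pairs out of ten stay within 0.8 kcal/mol; in 24 of the 25 ranked pairs the lower member stays the same; single reaction energies are shifted at least twice as much, 16.9 kcal/mol against 0.5 kcal/mol in the median; what is measured is the change of the kind of energy, not the error of the harmonic treatment.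

Held against that rule, this pair's difference changes by 0.3 kcal/mol, within the rule's 0.8 kcal/mol; the ranking is the same both times: the methoxy member lies lower in electronic energy and in free energy.

How often such an estimate holds was counted on some computed cases of the class; for further cases it may hold less often.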